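In `O=[N+]([O-])c1ccc([C@@H:3]([CH:4]=[CH2:1])[O:8][C:2](C(Cl)(Cl)Cl)=[NH:7])cc1>>O=[N+]([O-])c1ccc(/[CH:3]=[CH:4]/[CH2:1][NH:7][C:2](C(Cl)(Cl)Cl)=[O:8])cc1`, C3 on the left carries one hydrogen, O8, a benzene ring with a nitro group in the para position, and a vinyl group made up of C4 and C1, while C2 carries a trichloromethyl group.

As drawn, from left to right, this step is a [3,3]-sigmatropic rearrangement of an allylic imidate to an amide (the Overman type).

The reactant `[CH2:1]=[CH:4][C@@H:3]([O:8][C:2](=[NH:7])C(Cl)(Cl)Cl)c1ccc([N+](=O)[O-])cc1` is the imidate: O8 links C3 to C2, C2 is double-bonded to N7, and N7 carries one hydrogen. C3 has four different substituents and is a stereocentre, drawn as a single configuration. C4 carries one hydrogen and is double-bonded to C1, a methylene end. The product `[O:8]=[C:2]([NH:7][CH2:1]/[CH:4]=[CH:3]/c1ccc([N+](=O)[O-])cc1)C(Cl)(Cl)Cl` is the amide: C2 is its carbonyl carbon, with O8 as the carbonyl oxygen and the trichloromethyl group as its other carbon substituent, and N7 carries one hydrogen and is joined to C1. C1 is now a methylene group between N7 and C4. C3 is an alkene carbon bearing one hydrogen and the nitrophenyl ring, and that ring is drawn trans to C1 across the new alkene; the product has no stereocentre. The new bond on the product side is N7-C1, and the bond that is gone is O8-C3. On the amide side, C2-O8 rises to a double bond and N7-C2 drops to a single bond. On the carbon side, C3-C4 rises to a double bond and C4-C1 drops to a single bond.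

The energies are electronic, in the gas phase; only the level of the energy changes: the geometries are those of B3LYP-D3(BJ)/def2-SVP; each reaction energy is taken between the reactant and the product, each at its lowest located minimum.

From B3LYP-D3(BJ)/def2-SVP to ωB97M-V/def2-TZVP this step's reaction energy goes from -24.2 kcal/mol to -19.4 kcal/mol, a shift of +4.8 kcal/mol.

Within the class, over 279 counted steps, the shift has a median of +2.6 kcal/mol, eight of ten from +0.6 kcal/mol to +4.7 kcal/mol; this step is among those counted and lies over that span.

On a further step of the class, its reaction energy at B3LYP-D3(BJ)/def2-SVP plus 2.6 kcal/mol stands for the one at ωB97M-V/def2-TZVP, usually to within 2.1 kcal/mol (how far the span above reaches from its median); the margin is on the shift between the two levels alone, not on how accurate either level is.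

For this step the rule yields -24.2 kcal/mol plus 2.6 kcal/mol, that is -21.6 kcal/mol; at ωB97M-V/def2-TZVP the calculation gives -19.4 kcal/mol; the difference, 2.2 kcal/mol, is outside the margin.

How often such an estimate holds was counted on some computed cases of the class; for further cases it may hold less often.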